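What could the forecaster see? The two structures, the bonds that change, the level and the medium. What could it not see? Any number from the calculation. I start where it started, with the drawing.

`CC(=O)[C:4]1=[CH:5][CH:8]=[CH:6]C[CH2:9]1>>CC(=O)[C:4]1=[CH:9]C[CH2:6][CH:8]=[CH:5]1`

I read it atom by atom. The ring has six carbons: C4, C5, C8, C6, an unlabelled methylene and C9. The acetyl group stands on C4. In the reactant C4 is doubly bonded to C5, and C8 is doubly bonded to C6. C9 carries H9 and sits next to C4. The methylene lies between C9 and C6. In the product the former H9 sits on C6. That fixes the bookkeeping. H9-C9 breaks. H9-C6 forms. C9-C4 rises to a double bond. C5-C8 rises to a double bond. C4-C5 drops to a single bond. C8-C6 drops to a single bond. The ring stays a ring.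

As drawn, from left to right, this step is a [1,5]-sigmatropic hydrogen shift.

Now I follow the forecaster's reasoning, before I look at anything computed. The forecaster pictured H9 bridging C9 and C6 above the ring. It reasoned that the ring would have to bend to bring H9 over both carbons. It thought that this bending would cost energy and that the barrier would carry that cost. The forecaster judged that the acetyl group should have only a small influence on the barrier. It reasoned that the acetyl group would be conjugated through both double bonds in the reactant and that it would be conjugated with only one in the product. The forecaster inferred a product slightly less stable than the reactant. The forecaster argued that this should make H9-C6 marginally shorter than H9-C9. H9 should still stand nearly equidistant between the two carbons. The forecaster concluded that the transition state would be central. It concluded with one figure for the barrier and one length for each of the two bonds to H9.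

I turn to the calculation now, and I take the geometry before any energy.

I start with the bond that goes. The calculation has an H9-C9 distance of 1.11 Å at the reactant end of the path. Next comes an H9-C9 distance of 1.52 Å at the transition state. The forecast of 1.46 Å for H9-C9 was 0.06 Å too short, which counts as a hit.

Now the bond that comes, taken from its own end. The optimised structure there has an H9-C6 distance of 1.11 Å at the product end of the path. Back on the path I find an H9-C6 distance of 1.50 Å at the transition state. The forecast of 1.42 Å for H9-C6 was 0.08 Å too short, which counts as a hit.

Lengths are one measure. I want bond orders as well, and charges after them. By bond order is meant the Wiberg bond order in the IAO basis, by charge the IAO charge. The optimised saddle structure shows an H9-C9 bond order of 0.43 at the transition state and an H9-C6 bond order of 0.45. Around the ring it shows a C9-C4 bond order of 1.35 and a C5-C8 bond order of 1.48. The other pair of ring bonds comes with a C4-C5 bond order of 1.38 and a C8-C6 bond order of 1.37.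

How far has each bond come? H9-C9 has covered 54% of the way to its product bond order. H9-C6 has covered 48% of the way to its product bond order. The two forming and breaking bonds have made 51% of their change in bond order on average. As to the look of the transition state, the blind forecast that the transition state would be central holds: the transition state is central. Along the path the bonds change in one stage. Along the path H9-C9 and H9-C6 change together.

Now the charges on the three atoms in play. I set -0.24 e on C9 at the reactant end of the path beside -0.15 e on C9 at the transition state. I set -0.10 e on C6 at the reactant end of the path beside -0.16 e on C6 at the transition state. For the migrating atom I set 0.13 e on H9 at the reactant end of the path beside 0.12 e on H9 at the transition state.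

That leaves the climb. One convention governs what comes. Unless something else is named, an energy here is a free energy (low modes after Grimme, 1 M) at B3LYP-D3(BJ)/def2-SVP in the gas phase, and a barrier is counted from the minimum at the reactant end of the path.

I take the medium to begin with. Going from the gas phase to a conductor-like polarizable continuum model of acetonitrile at B3LYP-D3(BJ)/def2-SVP, in electronic energy, moves the barrier, counted from the reactant at its lowest located minimum, by 0.1 kcal/mol, which counts as about the same. Going from the gas phase to a conductor-like polarizable continuum model of toluene at B3LYP-D3(BJ)/def2-SVP, in electronic energy, moves the barrier, counted from the reactant at its lowest located minimum, by 0.0 kcal/mol, which counts as about the same.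

Three other settings come next, on the same geometries. One gives a barrier of 42.4 kcal/mol in free energy (low modes after Grimme, 1 M) above the minimum at the reactant end of the path at B3LYP-D3(BJ)/def2-TZVP//B3LYP-D3(BJ)/def2-SVP in the gas phase. Another gives a barrier of 39.6 kcal/mol in free energy (low modes after Grimme, 1 M) above the minimum at the reactant end of the path at PBE0-D3(BJ)/def2-SVP//B3LYP-D3(BJ)/def2-SVP in the gas phase. A third gives a barrier of 42.5 kcal/mol in free energy (low modes after Grimme, 1 M) above the minimum at the reactant end of the path at ωB97X-D/def2-SVP//B3LYP-D3(BJ)/def2-SVP in the gas phase.

I close on the figure the forecast aimed at. The calculation arrives at a barrier of 41.6 kcal/mol in free energy (low modes after Grimme, 1 M) above the minimum at the reactant end of the path at B3LYP-D3(BJ)/def2-SVP in the gas phase. The blind forecast of 40.0 kcal/mol for the barrier in free energy (low modes after Grimme, 1 M) above the minimum at the reactant end of the path at B3LYP-D3(BJ)/def2-SVP in the gas phase was 1.6 kcal/mol too low, which counts as a hit.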